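The propanoyl member: `CCC(=O)[C:5](=[CH2:4])[CH2:2][N+:8](C)(C)[O-:9]>>CCC(=O)[C:5]([CH2:4][O:9][N:8](C)C)=[CH2:2]`. The pentafluoroethyl member: `C[N+:8](C)([CH2:2][C:5](C(F)(F)C(F)(F)F)=[CH2:4])[O-:9]>>C[N:8](C)[O:9][CH2:4][C:5](C(F)(F)C(F)(F)F)=[CH2:2]`. Read from left to right, both reactions drawn here are of one class: each is a [2,3]-Meisenheimer rearrangement of an allylic amine oxide.

One change separates the two structures: the group on C5, a propanoyl group in the propanoyl member and a pentafluoroethyl group in the pentafluoroethyl member. The rest of the drawing does not differ. In the propanoyl member, C5 carries the carbonyl carbon of a ketone, with an ethyl group on its far side. In the pentafluoroethyl member, C5 carries a carbon with two fluorines, and that carbon is bonded to a trifluoromethyl group. Each reactant is an allylic amine oxide: N8 bears two methyl groups, C2 and O9, with a positive formal charge on N8 and a negative formal charge on O9. C2 is a methylene bonded to C5, and C5 is double-bonded to the terminal methylene C4. In both members, C4-O9 forms and C2-N8 breaks. C4-C5 drops to a single bond, and C5-C2 rises to a double bond. The changed group stands on C5, the atom next to both C4 and C2, and C5 is in neither bond that forms or breaks. Each product is neutral: N8, still with its two methyl groups, is bonded to O9, O9 to C4 and C4 to C5, and C2 is now the terminal methylene.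

The level B3LYP-D3(BJ)/def2-SVP and the gas phase apply to every barrier here; the zero of both barriers is the reactant at its lowest located minimum; one set of geometries, from B3LYP-D3(BJ)/def2-SVP, serves both kinds of energy, and the harmonic frequencies come from there too; a gap is called only where it is larger than 1.0 kcal/mol; the free energies are for 298.15 K, each molecule taken as an ideal gas at 1 atm. In electronic energy one finds a barrier of 10.0 kcal/mol for the propanoyl member and of 9.5 kcal/mol for the pentafluoroethyl member; with 0.5 kcal/mol between the two, the barriers are too close to call. The barriers in free energy are 9.6 kcal/mol for the propanoyl member and 7.9 kcal/mol for the pentafluoroethyl member; between the two lies a gap of 1.7 kcal/mol, the pentafluoroethyl member being the lower. The propanoyl member's barrier moves by -0.4 kcal/mol from electronic energy to free energy, the pentafluoroethyl member's by -1.6 kcal/mol; the pentafluoroethyl member's barrier less the propanoyl member's makes a gap of -0.5 kcal/mol before the change and of -1.7 kcal/mol after, a move of 1.2 kcal/mol. Across 196 counted pairs of 103 reactions in this class, the median size of a barrier's move is 1.2 kcal/mol, that of a gap's move 0.6 kcal/mol; 1.0 kcal/mol or less is the move of eight gaps in ten; 110 of the pairs have a gap that is called in electronic energy: in free energy the order is kept in 94 of these, turned round in none and too close to call in 16; this pair is among those counted. Where a further pair of the class comes in, carry the gap over from electronic energy to free energy unchanged and allow 1.0 kcal/mol, which covers eight cases of ten; a barrier by itself moves by 1.2 kcal/mol in the median, at least twice as far as a gap (0.6 kcal/mol); the 1.0 kcal/mol comes from the spread of the gaps' moves and says nothing of the error of the harmonic treatment. Here the gap moves by 1.2 kcal/mol, which is beyond the allowance of 1.0 kcal/mol; too close to call in electronic energy, the pair's order is called in free energy: the pentafluoroethyl member has the lower barrier.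

How often such an estimate holds was counted on some computed cases of the class; for further cases it may hold less often.

On the same geometries the more reliable ωB97M-V/def2-TZVP gives electronic barriers of 17.3 kcal/mol for the propanoyl member and 18.8 kcal/mol for the pentafluoroethyl member. By those values the propanoyl member has the lower barrier. In free energy, by the same corrections as above, they become 16.9 kcal/mol for the propanoyl member and 17.2 kcal/mol for the pentafluoroethyl member, so there the two barriers are too close to rank.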